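Let us begin with what the forecaster could see, and what not. The forecaster sees the structures and the bonds that change; the forecaster sees no number from the calculation. We put the step on the board: `c1(ccc(-c2ccc(/C=N/c3c(cc(cc3)C(=O)OC)O)cc2)cc1)/C=N/[c:2]1[c:11]([cH:8][c:6](C(=O)OC)[cH:5]c1)[O:1][CH2:12][CH:9]=[CH2:7]>>c1(ccc(C(=O)OC)cc1O)/N=C/c1ccc(cc1)-c1ccc(/C=N/[C:2]2[C:11]([C@@H:8]([CH2:7][CH:9]=[CH2:12])[C:6](=[CH:5]C=2)C(=O)OC)=[O:1])cc1`

The reaction is the Claisen rearrangement of an allyl aryl ether.

Let us read the drawing together. In the reactant, O1 is bonded to the ring carbon C11 and to C12 of the allyl chain, and the chain carries its double bond between C9 and C7. One ring neighbour of C11 is C8, which bears a hydrogen and is bonded to C6, the carbon with the ester group. The other ring neighbour of C11 is C2, which carries an imine nitrogen. In the product, C7-C8 forms and C12-O1 breaks. O1-C11 turns into a double bond, C9-C12 becomes double, and C7-C9 turns into a single bond. C8 keeps its hydrogen and now carries the allyl chain.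

What would someone reason from this drawing alone? From the structures the forecaster reasoned that this step gives up the benzene ring of the reactant. It concluded that this loss should lift the barrier above that of a simple allyl vinyl ether. The forecaster thought that the ester group on C6 should lower the barrier only slightly, and it judged that the imine nitrogen on C2 should have a small effect. It expected a barrier close to that of the parent allyl phenyl ether. For the geometry, the forecaster pictured a transition state in which bond breaking runs ahead of bond making. It expected C12-O1 to be stretched and the forming C7-C8 to remain the longer of the two.

We turn to the calculation.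

The neural network potential OrbMol v2 yielded both energies and geometries.

The scale is gas-phase electronic energy, from the reactant-side minimum, unless said otherwise.

For this step the calculation yields a barrier of 35.5 kcal/mol. The blind guess of 35.0 kcal/mol for the barrier proved 0.5 kcal/mol too low. Beside this barrier we write a 7.8 kcal/mol reaction energy from start to end of the path. The path was followed from a single starting conformer.

Now we look at the bonds in the saddle point itself. The bond orders are of Wiberg's kind, taken from GFN2-xTB. The two bonds that form and break appear there as C7-C8 with a bond order of 0.35 at the saddle and C12-O1 with a bond order of 0.32. Around the ring we read C11-C8 with a bond order of 1.21, C8-C6 with a bond order of 1.22 and C11-C2 with a bond order of 1.12, and then C6-C5 with a bond order of 1.49. On the oxygen we find O1-C11 with a bond order of 1.44. The allyl chain shows C9-C12 with a bond order of 1.49 and C7-C9 with a bond order of 1.45.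

Lengths are the last thing on the board. For the breaking bond, the reactant has C12-O1 of length 1.44 Å at the reactant end, and the saddle point has a C12-O1 distance of 2.06 Å in the transition state. The forecast of 2.10 Å for C12-O1 was 0.04 Å too long. For the forming bond, the product has C7-C8 measuring 1.56 Å at the product end, and the saddle point has C7-C8 at 2.14 Å in the transition structure. The guess of 2.30 Å for C7-C8 was 0.16 Å too long. The potential imitates ωB97M-V in def2-TZVPD. The energy of the saddle point was lowered by three tenths of a kcal/mol, a correction fitted to DFT on steps of this kind.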